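I start with the frontier orbitals of the two molecules in this step, and partner A is `[N-:7]=[N+:4]=[N:6]c1cccc(Cl)c1`, which bears N4, N6 and N7, and partner B is `CS(=O)(=O)[C:3]#[N:1]`, which bears N1 and C3. The calculation places the HOMO of partner A at -6.6 eV at B3LYP-D3(BJ)/def2-SVP and the LUMO of partner A at -1.4 eV at B3LYP-D3(BJ)/def2-SVP. Partner B comes with the HOMO of partner B at -9.2 eV at B3LYP-D3(BJ)/def2-SVP and the LUMO of partner B at -1.3 eV at B3LYP-D3(BJ)/def2-SVP.

Now the reaction itself: `Clc1cccc([N:6]=[N+:4]=[N-:7])c1.CS(=O)(=O)[C:3]#[N:1]>>CS(=O)(=O)[c:3]1[n:6](-c2cccc(Cl)c2)[n:4][n:7][n:1]1`. As drawn, from left to right, this step is a 1,3-dipolar cycloaddition of an organic azide to a nitrile. The aryl ring sits on N6, and the sulfonyl group sits on C3. N7 is the terminal nitrogen of the azide, and N1 is the nitrogen of the cyano group. Two bonds have to form, N6-C3 and N7-N1. The product holds a five-membered ring of four nitrogens and one carbon.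

Which partner hands over electrons as the two meet? Does the path have one stage or several? Where does the transition state lie, and what does it cost to get there?

Back to the orbitals: the gap from the HOMO of partner A to the LUMO of partner B at B3LYP-D3(BJ)/def2-SVP, 5.3 eV, is smaller than the gap from the HOMO of partner B to the LUMO of partner A at B3LYP-D3(BJ)/def2-SVP, 7.9 eV. The bond orders are of Wiberg's kind, in the IAO basis and the charges are IAO charges, at B3LYP-D3(BJ)/def2-SVP. Charge moves as well: partner A has given up 0.17 e of charge at the transition state, and partner B has taken up 0.17 e of charge at the transition state. As for the path, the path has a single stage.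

The optimised transition state has N6-C3 at 1.88 Å and N7-N1 at 2.21 Å at the transition state. The structure at the other end has N6-C3 at 1.36 Å at the product end of the path and N7-N1 at 1.35 Å. How far has each new bond come? N6-C3 has made 34% of its change in bond order at the transition state, and N7-N1 has made 22% of its change in bond order. In plain bond orders, the bond order of N7-N1 at the transition state, 0.29, is smaller than that of N6-C3, 0.44. On average the two forming bonds stand at 28% of their change in bond order at the transition state, and the calculation assigns a synchronicity of 0.79 at the transition state. Two of the links already present in the partners show a bond order of 2.19 for N4-N7 at the transition state and a bond order of 2.47 for C3-N1. The transition state is early.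

Now the cost. The level is ωB97M-V/def2-TZVP//B3LYP-D3(BJ)/def2-SVP in the gas phase and the energies are given in electronic energy, unless something else is named; a barrier is counted from the separated molecules. Reaching the transition state takes a barrier of 17.6 kcal/mol in electronic energy above the separated molecules at ωB97M-V/def2-TZVP//B3LYP-D3(BJ)/def2-SVP in the gas phase. Past the saddle point, the step closes with a reaction energy in electronic energy between the separate, relaxed molecules of the two sides at ωB97M-V/def2-TZVP//B3LYP-D3(BJ)/def2-SVP in the gas phase that comes to -37.0 kcal/mol.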